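Where does the saddle point of this step lie, close to the start or close to the end? I start from the drawing: `CC(C)[C:8]#[N+:4][CH-:7][C:3](C(C)(C)C)=[O:6]>>CC(C)[c:8]1[n:4][cH:7][c:3](C(C)(C)C)[o:6]1`. The step drawn here, read from left to right, is a ring closure of a C-acyl nitrile ylide to an oxazole.

I walk along the open chain. It runs C8, N4, C7, C3, O6, five atoms in a row. C8 carries the isopropyl group. C3 carries the tert-butyl group. N4 bears the positive sign and C7 the negative sign. On the left, C8-N4 is drawn triple, C3-O6 double and C7-C3 single. The two ends of the chain are C8 and O6, and C8-O6 forms. The product has a five-membered ring. As drawn, no bond breaks.

So I have my questions. How far apart are the two ends at the saddle point? How much of the new bond exists there? What has happened to the bonds next to it? Do the two ends change their charges on the way?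

I settle the terms now: by bond order is meant the Wiberg bond order in the IAO basis, by charge the IAO charge, at B3LYP-D3(BJ)/def2-SVP.

I take the charges at the carbon end. The calculation has C8 with a charge of 0.08 e at the reactant end of the path, and then C8 with a charge of 0.14 e at the transition state. At the oxygen end I find O6 with a charge of -0.49 e at the reactant end of the path, and then O6 with a charge of -0.51 e at the transition state.

Now the saddle point itself. It has a single imaginary frequency of 94i cm-1. The optimised structure shows C8-O6 at 2.59 Å at the transition state. The closed ring has C8-O6 at 1.37 Å at the product end of the path.

Next, the new bond. I read a C8-O6 bond order of 0.15 at the transition state. C8-O6 has made 7% of its change in bond order. And its neighbours? The same structure has a C8-N4 bond order of 2.23, a C3-O6 bond order of 1.63 and a C7-C3 bond order of 1.21.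

That gives me the answer to my opening question: this is an early transition state.

How high is the climb? One convention first: unless something else is named, an energy here is an electronic energy with zero-point energy at ωB97M-V/def2-TZVP on geometries from B3LYP-D3(BJ)/def2-SVP in the gas phase and a barrier is counted from the reactant at its lowest located minimum. For this step the calculation gives a barrier that comes to -0.3 kcal/mol above the reactant at its lowest located minimum, in electronic energy with zero-point energy at ωB97M-V/def2-TZVP//B3LYP-D3(BJ)/def2-SVP in the gas phase.

And where does the step end? It ends at a -46.8 kcal/mol reaction energy between the reactant and the product, each at its lowest located minimum, in electronic energy with zero-point energy at ωB97M-V/def2-TZVP//B3LYP-D3(BJ)/def2-SVP in the gas phase.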